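The step is drawn as `Fc1cccc([C:9]2=[CH:7][CH:8]=[CH:3][C@H:4]2[SiH3:6])c1>>Fc1cccc([C:9]2=[CH:4][C@H:3]([SiH3:6])[CH:8]=[CH:7]2)c1`. In the reactant, `Fc1cccc([C:9]2=[CH:7][CH:8]=[CH:3][C@H:4]2[SiH3:6])c1`, a silyl group and a hydrogen sit on C4, the one saturated carbon of a five-membered carbon ring. C4 has two ring neighbours: C9, which carries a fluorophenyl ring with its fluorine meta to the point of attachment, and C3, which carries a hydrogen. As drawn, from left to right, this step is a [1,5]-sigmatropic shift of a silyl group around a cyclopentadiene ring.

The silicon atom, Si6, bears three hydrogens and is bonded to the ring through C4 alone. The two ring double bonds are drawn as C7-C9 and C3-C8, and the drawn single bond C8-C7 links them, with C7 and C8 each carrying a hydrogen. The stereocentre of the reactant is C4.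

Exactly one bond to silicon breaks and one forms. Si6-C4 breaks, and the new bond Si6-C3 forms. C3 and C4 are neighbours in the ring, so the silyl group ends on the carbon adjacent to its starting point. The ring keeps its five atoms, and the double bonds change places around it. C4-C9 rises to a double bond, and C8-C7 rises to a double bond. C3-C8 drops to a single bond, and C7-C9 drops to a single bond. The fluorophenyl ring stays on C9 throughout, and the three hydrogens stay on silicon.

The product, `Fc1cccc([C:9]2=[CH:4][C@H:3]([SiH3:6])[CH:8]=[CH:7]2)c1`, has its double bonds at C4-C9 and C8-C7. C3 is now the saturated ring carbon and the stereocentre, bearing the silyl group and a hydrogen, and C4 now bears a hydrogen as its one substituent.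

Electronic energies in the gas phase, barriers from the reactant at its lowest located minimum; both levels on geometries from B3LYP-D3(BJ)/def2-SVP. At B3LYP-D3(BJ)/def2-SVP this step's barrier is 14.6 kcal/mol, at B3LYP-D3(BJ)/def2-TZVP 14.3 kcal/mol: a move by -0.3 kcal/mol. In its class, 212 steps computed alike, the same change comes to -0.1 kcal/mol in the median and to between -0.5 kcal/mol and +0.3 kcal/mol in eight of ten: this step lies inside that span. The class's median move, -0.1 kcal/mol, is small: what counts on a next step of this class computed alike is the allowance: the barrier at B3LYP-D3(BJ)/def2-SVP with the median added came within 0.4 kcal/mol of the barrier at B3LYP-D3(BJ)/def2-TZVP in eight of ten or more of these steps. Held against this step: the sum, 14.5 kcal/mol, lies 0.2 kcal/mol from the barrier at B3LYP-D3(BJ)/def2-TZVP, 14.3 kcal/mol: inside the allowance.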